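`Fc1ccccc1[C:6]([O:5][CH2:3][C:7]#[CH:8])=[CH2:1]`

C6 carries three groups: a phenyl ring with fluorine on its ortho carbon, the oxygen O5 and, through a double bond, the terminal methylene C1. O5 is bonded to the methylene C3, and C3 is bonded to C7, the inner carbon of a terminal alkyne whose end is C8. The chain C1, C6, O5, C3, C7, C8 runs through six atoms, with C1 and C8 at its two ends. The reaction as drawn is `Fc1ccccc1[C:6]([O:5][CH2:3][C:7]#[CH:8])=[CH2:1]>>Fc1ccccc1[C:6](=[O:5])[CH2:1][CH:8]=[C:7]=[CH2:3]`. As drawn, from left to right, this step is a propargyl Claisen-type [3,3]-sigmatropic rearrangement to an allene. The new bond C1-C8 forms and O5-C3 breaks. C6-O5 rises to a double bond, C3-C7 rises to a double bond, and C1-C6 drops to a single bond. C7-C8, drawn as a triple bond on the left, is a double bond on the right. At the transition state the reacting atoms form a ring of six atoms.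

How high does this saddle point lie, and how far does the figure depend on the level of theory? Does a continuum medium change it? An energy needs a convention: the level is ωB97M-V/def2-TZVP//B3LYP-D3(BJ)/def2-SVP in the gas phase and the energies are given in electronic energy, unless something else is named; a barrier is counted from the reactant at its lowest located minimum. The step has a barrier in electronic energy above the reactant at its lowest located minimum at ωB97M-V/def2-TZVP//B3LYP-D3(BJ)/def2-SVP in the gas phase that comes to 28.5 kcal/mol.

With the saddle point and the minima on both sides kept as optimised at B3LYP-D3(BJ)/def2-SVP, the barrier in electronic energy above the reactant at its lowest located minimum in the gas phase comes to 23.3 kcal/mol at B3LYP-D3(BJ)/def2-SVP, 23.4 kcal/mol at B3LYP/6-31G(d), 27.1 kcal/mol at M06-2X/6-31G(d) and 28.5 kcal/mol at ωB97M-V/def2-TZVP. Each figure can also be set against the level of the geometry itself. Set against B3LYP-D3(BJ)/def2-SVP, B3LYP/6-31G(d)//B3LYP-D3(BJ)/def2-SVP moves the barrier, counted from the reactant at its lowest located minimum, by 0.1 kcal/mol, which counts as about the same, both in electronic energy in the gas phase. Set against B3LYP-D3(BJ)/def2-SVP, M06-2X/6-31G(d)//B3LYP-D3(BJ)/def2-SVP raises the barrier, counted from the reactant at its lowest located minimum, by 3.8 kcal/mol, both in electronic energy in the gas phase.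

The medium comes last, with two continuum models for each of two solvents. Acetonitrile comes first: going from the gas phase to a conductor-like polarizable continuum model of acetonitrile at B3LYP-D3(BJ)/def2-SVP, in electronic energy, moves the barrier, counted from the reactant at its lowest located minimum, by 0.5 kcal/mol, which counts as about the same, and going from the gas phase to the SMD (solvation model based on density) continuum model of acetonitrile at B3LYP-D3(BJ)/def2-SVP, in electronic energy, moves the barrier, counted from the reactant at its lowest located minimum, by 0.0 kcal/mol, which counts as about the same. Toluene comes next: going from the gas phase to a conductor-like polarizable continuum model of toluene at B3LYP-D3(BJ)/def2-SVP, in electronic energy, moves the barrier, counted from the reactant at its lowest located minimum, by 0.3 kcal/mol, which counts as about the same, and going from the gas phase to the SMD (solvation model based on density) continuum model of toluene at B3LYP-D3(BJ)/def2-SVP, in electronic energy, moves the barrier, counted from the reactant at its lowest located minimum, by 0.5 kcal/mol, which counts as about the same.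

On the right of the reaction stand the ketone at C6 and the allene running from C8 through C7 to C3. The step ends with a -29.9 kcal/mol reaction energy in electronic energy between the minima at the two ends of the path at B3LYP-D3(BJ)/def2-SVP in the gas phase. The same path has a -27.6 kcal/mol reaction energy in electronic energy between the minima at the two ends of the path at ωB97M-V/def2-TZVP//B3LYP-D3(BJ)/def2-SVP in the gas phase.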